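`C[C:8](=O)[NH:4][C@H:1](C)O`

A ring of four reacting atoms at the saddle point, C1, N4, C8 and H1, is where the bonds change in `C[C:8](=O)[NH:4][C@H:1](C)O>>[H]/[N:4]=[C:1](\C)O.C[CH:8]=O`. In this step, as in every member of its class, a carbon-hydrogen bond forms, a carbon-hydrogen bond breaks, a carbon-nitrogen bond breaks and a carbon-nitrogen single bond becomes a double bond; the members are steps that start from one molecule, all from two public data sets and recomputed here. In the steps of one class the same bonds change and the same ones share an atom; the members have at most 10 non-hydrogen atoms.

The reactant `C[C:8](=O)[NH:4][C@H:1](C)O` is a secondary amide. Its nitrogen, N4, carries one hydrogen, an acetyl group and a substituted carbon, C1. As drawn, C1 is a stereocentre with four different neighbours: N4, a methyl group, a hydroxyl group and the hydrogen H1. The amide nitrogen and the hydroxyl group therefore share one carbon. C8 is the carbonyl carbon of the acetyl group: it is doubly bonded to oxygen, singly bonded to a methyl group and to N4, and it bears no hydrogen in the reactant. C1 and C8 are both joined to N4 and have no bond to each other.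

In this step the C1-H1 bond breaks and the C8-H1 bond forms. N4-C8 breaks in the same step, and C1-N4 rises to a double bond. One molecule gives two. The first product, `[H]/[N:4]=[C:1](\C)O`, is an imidic acid whose new feature is the double bond between C1 and N4; C1 now bears that nitrogen, the methyl group and the hydroxyl group, and N4 bears one hydrogen. The second product, `C[CH:8]=O`, is acetaldehyde, in which C8 now bears the former H1.

In this class one molecule passes through the saddle point; its barriers here are measured from the minimum at the reactant end of the path, at B3LYP-D3(BJ)/def2-SVP, on that level's own geometries and harmonic frequencies, the gas ideal at 1 atm, 298.15 K. Three terms lead from the electronic barrier to the free energy of activation: zero-point energy, thermal enthalpy, and minus the temperature times the entropy, each as a change. This step's barrier: 70.0 kcal/mol in electronic energy, 68.0 kcal/mol in free energy; the correction is -2.0 kcal/mol. In the 83 steps counted for this class the median correction is -3.5 kcal/mol, four in five from -5.1 kcal/mol to -2.4 kcal/mol; this step's correction lies over that range. On a further step of the class take 3.5 kcal/mol off the electronic barrier and keep a margin of 1.6 kcal/mol: that held in at least four of five counted steps. 70.0 kcal/mol less 3.5 kcal/mol leaves 66.5 kcal/mol; computed: 68.0 kcal/mol; the gap, 1.5 kcal/mol, lies inside the margin; the margin is the longer of that range's two sides from the median, so a step beyond the end nearer the median can still lie inside it.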